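Student: Which bonds change in `C[N+:8](C)([O-:2])[CH2:4][CH2:7]C(=O)C(F)(F)F>>C[N:8](C)[OH:2].O=C(C(F)(F)F)[CH:7]=[CH2:4]`, and what does each molecule look like?

Tutor: One bond has to be made, H7-O2, and two have to be broken, H7-C7 and C4-N8. The step drawn here, read from left to right, is a Cope elimination. Take the reactant first, `C[N+:8](C)([O-:2])[CH2:4][CH2:7]C(=O)C(F)(F)F`. N8 carries two methyl groups, O2 and C4, and has a formal positive charge, while O2 has a formal negative charge and is bonded to N8 alone. C4 is a methylene carbon joined to N8 and C7. C7 is a methylene carbon as well: it bears H7 and the carbonyl carbon of a ketone, whose other substituent is a trifluoromethyl group. H7 passes from C7 to O2. On the other side stand two molecules. The first is `C[N:8](C)[OH:2]`, in which O2 bears the former H7 and neither O2 nor N8 has a formal charge. The second is the vinyl ketone `[CH2:4]=[CH:7]C(=O)C(F)(F)F`. In it, C7-C4 rises to a double bond, with C4 as the methylene end. Every structure stays as optimised in the gas phase; a solvent model changes the energy alone; barriers are told in electronic energy, at B3LYP-D3(BJ)/def2-SVP; the zero of every barrier is the reactant at its lowest located minimum. The barrier of this step is 9.3 kcal/mol in the gas phase, 11.7 kcal/mol in a conductor-like polarizable continuum model of toluene, and the shift is +2.4 kcal/mol. With 73 steps of this class counted, this change of medium moves the barrier by +2.4 kcal/mol in the median; +1.4 kcal/mol to +3.0 kcal/mol covers eight of ten steps; this step belongs to those counted and lies within that span. For a further step that belongs to this class, to get the barrier in the conductor-like model of toluene, add 2.4 kcal/mol to the one in the gas phase; the margin on that is 1.0 kcal/mol (so far does the span reach from its median); the margin is on the shift alone, not on how true the continuum model is. Put to this step, the rule gives 9.3 kcal/mol plus 2.4 kcal/mol, or 11.7 kcal/mol: to the tenth the barrier computed in the conductor-like model of toluene; had nothing been added, 2.4 kcal/mol would lie between the two.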